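Look at `C=C(C)[C:6](=C)[C:4](=[O:1])[NH:8]C` and picture what somebody with only the drawings in hand would think. The forecaster thought of a carbonyl group being pushed out of an amide while the nitrogen changes partners. What do the structures themselves say? In the reactant C4 carries O1 and is bonded to both C6 and N8. On the product side stand two molecules, `[O+:1]#[C-:4]` and `C=C(C)[C:6](=C)[NH:8]C`. Between these pictures C4-C6 breaks, N8-C4 breaks, and N8-C6 forms. The three atoms C4, C6 and N8 make up a ring of three atoms at the saddle point.

How did the reasoning run toward a barrier? The forecaster reasoned that the step should be costly, since the amide and its strong carbonyl would both be given up. It reasoned further that a three-membered arrangement would force the carbonyl carbon to become carbene-like while the nitrogen would bridge two carbons. The forecaster thought the methyl group on nitrogen would help a little by making it a better bridging atom. The forecaster argued that the isopropenyl group on the neighbouring carbon should ease the electron deficiency expected there. From such a strongly reorganising step the forecaster concluded that the transition state should look like the products. The old carbon-carbon bond was expected to be substantially stretched, and the new nitrogen-carbon bond was expected to be far along but short of its final length.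

Now the geometry. At the saddle point the calculation gives 1.71 Å for N8-C6 and 1.76 Å for C4-C6 and 1.57 Å for N8-C4 at the transition state. What do bond orders mean in what comes next? You need one convention: the charges are IAO charges and the bond orders are of Wiberg's kind, in the IAO basis, at B3LYP-D3(BJ)/def2-SVP on the data set's geometries. For the new bond the calculation gives an N8-C6 bond order of 0.62 at the transition state, and N8-C6 has made 55% of its change in bond order. On the two bonds that hold the carbonyl carbon: the bond order of N8-C4 at the transition state, 0.81, is larger than that of C4-C6, 0.59. On how far each of these has come: C4-C6 has made 38% of its change in bond order at the transition state, and N8-C4 has made 34% of its change in bond order. Over the whole ring, on average the three forming and breaking bonds stand at 42% of their change in bond order.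

How high is the saddle point? You need a convention for the energies as well: barriers are counted from the reactant as the data set optimised it on its own; unless something else is named they are given in electronic energy, in the gas phase, at B3LYP-D3/TZVP. The energies are the RGD1 data set's own, at B3LYP-D3/TZVP; the set assigned the saddle point to this reaction with a trained classifier and reports no path followed from it at a DFT level; bond orders and charges are ours, at B3LYP-D3(BJ)/def2-SVP on the data set's geometries. The calculation gives a 100.7 kcal/mol barrier in electronic energy at B3LYP-D3/TZVP in the gas phase (above the reactant as the data set optimised it on its own). For the two sides set against one another it gives a reaction energy in electronic energy at B3LYP-D3/TZVP in the gas phase (between the molecules of the two sides, each as the data set optimised it on its own) that comes to 22.2 kcal/mol. For the way back, carbon monoxide and the amine meet a reverse barrier of 78.5 kcal/mol in electronic energy at B3LYP-D3/TZVP in the gas phase (above the separate products, each as the data set optimised it on its own).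

Now take the items one by one. On the height: the blind forecast of 66.0 kcal/mol for the barrier in electronic energy at B3LYP-D3/TZVP in the gas phase (above the reactant as the data set optimised it on its own) was 34.7 kcal/mol too low. On the bond that forms: the blind forecast of 1.85 Å for N8-C6 at the transition state was 0.14 Å too long, which counts as a hit. On the carbon-carbon bond that breaks: the forecast of 2.05 Å for C4-C6 was 0.29 Å too long. On the look of the saddle point: the blind forecast that the transition state would be late does not hold: this is a central transition state.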